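`OC[C:2](/[CH:3]=[CH:6]\[CH:8]=[CH2:4])=[CH2:1]>>OC[C:2]1=[CH:3][CH:6]=[CH:8][CH2:4][CH2:1]1`

`C1CCC([C:2](/[CH:3]=[CH:6]\[CH:8]=[CH2:4])=[CH2:1])C1>>C1CCC([C:2]2=[CH:3][CH:6]=[CH:8][CH2:4][CH2:1]2)C1`

Taken from left to right as drawn, the one reaction is a 6 pi electrocyclic ring closure and so is the other.

One group separates the two reactions: the hydroxymethyl member carries a hydroxymethyl group where the cyclopentyl member carries a cyclopentyl group. The hydroxymethyl group is a methylene carbon bearing a hydroxyl oxygen; the cyclopentyl group is a saturated five-membered ring joined through one of its ring carbons. On the left-hand side of each reaction stands an open chain of six carbon atoms, running C1, C2, C3, C6, C8, C4, with three double bonds. On the right-hand side of each stands a six-membered carbon ring with two double bonds. The right-hand side has one bond that the left-hand side lacks: C4-C1 forms, joins the two ends of the chain and closes the ring. The three double bonds of the left-hand side are gone: C2-C1, C6-C3 and C4-C8 each drops to a single bond. C3-C2 and C8-C6 each rises to a double bond. The changed group sits on C2 on both sides, an atom whose bonds change. On the right-hand side C2 is a ring atom with the group outside the ring, and its neighbour C1 is one end of the new bond.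

Reaction energies are ranked with their signs, the more negative being the lower, and not ranked at 1.0 kcal/mol or less apart; the level B3LYP-D3(BJ)/def2-SVP and electronic energy are common to the four reaction energies; a reaction energy is, for both members, the difference between the reactant and the product, each at its lowest located minimum, left-hand side subtracted from right-hand side; structures are not part of the comparison: reactants and products are the gas-phase ones in both media.

Taken in the gas phase, the reaction energy is -20.1 kcal/mol in the hydroxymethyl member's case and -21.2 kcal/mol in the cyclopentyl member's; the cyclopentyl member's reaction energy is the lower of the two, by 1.1 kcal/mol.

The hydroxymethyl member's reaction energy in a conductor-like polarizable continuum model of acetonitrile amounts to -19.8 kcal/mol, the cyclopentyl member's to -20.8 kcal/mol, 1.0 kcal/mol from each other: no lower member is named.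

The cyclopentyl member's reaction energy less the hydroxymethyl member's equals the energy of an exchange on paper, in which the cyclopentyl member's reaction runs forwards and the hydroxymethyl member's backwards.

Between the gas phase and the conductor-like model of acetonitrile the shifts in reaction energy are +0.3 kcal/mol for the hydroxymethyl member, +0.4 kcal/mol for the cyclopentyl member; that takes the difference from -1.1 kcal/mol to -1.0 kcal/mol: a change of 0.1 kcal/mol.

In this class, where 108 pairs of 88 reactions are counted, 0.2 kcal/mol is the median size of a difference's change, 0.4 kcal/mol that of a reaction energy's shift; in eight pairs out of ten the change is 0.6 kcal/mol or less; a lower member can be named in the gas phase in 81 pairs: in the conductor-like model of acetonitrile the same member is lower in 73, the other in none, and the call is too close in 8; that count includes this pair.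

For one more pair from the class, the difference in the gas phase is kept as the estimate in the conductor-like model of acetonitrile, with 0.6 kcal/mol either way covering eight cases out of ten; of the 81 ranked pairs the ranking survives in 73; single reaction energies are shifted at least twice as much, 0.4 kcal/mol against 0.2 kcal/mol in the median; the counts compare one setting with the other and give no verdict on the continuum model.

This pair: a change of 0.1 kcal/mol in the difference, within the 0.6 kcal/mol that covers eight pairs in ten; the cyclopentyl member lies lower in the gas phase, while in the conductor-like model of acetonitrile no lower member can be named.

How often such an estimate holds was counted on some computed cases of the class; for further cases it may hold less often.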